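`C[C:2](C)=[CH:5]N.N[CH:8]=[O:7]`

C2-C8 and C5-O7 have to be made and C2-C5 and C8-O7 drop to single bonds in `C[C:2](C)=[CH:5]N.N[CH:8]=[O:7]>>C[C:2]1(C)[CH:8](N)[O:7][CH:5]1N`: what is the barrier of this step in each of two kinds of calculation, where does the step stand among its like, and what is to be allowed for a next one? The steps of one class all share one pattern of changing bonds between the same elements; in this step a carbon-carbon bond forms, a carbon-oxygen bond forms, a carbon-carbon double bond becomes a single bond and a carbon-oxygen double bond becomes a single bond; the members are steps that start from two molecules, taken from a public data set and computed anew. The class takes in which changing bonds share an atom and leaves out all else in a structure; in size the members go up to 10 non-hydrogen atoms. The answer starts from the two molecules. The first reactant is an enamine: C2 carries two methyl groups and a double bond to C5, and C5 carries an amino group and one hydrogen. The second reactant is formamide: C8 carries an amino group, one hydrogen and a double bond to O7. The new bond C2-C8 joins the dimethyl end of the enamine to the carbonyl carbon, and the new bond C5-O7 joins the amino end of the enamine to the carbonyl oxygen. At the saddle point C2, C8, O7 and C5 make up a ring of four atoms. The product is an oxetane, a ring of three carbons and one oxygen, in which O7 links C5 and C8, each bearing an amino group and a hydrogen, and C2 bears its two methyl groups. Counted from the separated molecules: electronic energies, gas phase, geometries from B3LYP-D3(BJ)/def2-SVP throughout. -1.5 kcal/mol: by so much this step's barrier moves from M06-2X/def2-TZVP, 41.4 kcal/mol, to ωB97M-V/def2-TZVP, 39.9 kcal/mol. The 193 steps of its class computed alike show -1.5 kcal/mol in the median for that change, eight of ten between -2.3 kcal/mol and -0.9 kcal/mol: this step lies inside that span. For a next step of this class computed alike, add the class's median to its barrier at M06-2X/def2-TZVP and allow 0.8 kcal/mol either way for the barrier at ωB97M-V/def2-TZVP: the sum lay that near in eight of ten or more of the steps counted. This step's own barriers, 41.4 kcal/mol at M06-2X/def2-TZVP and 39.9 kcal/mol at ωB97M-V/def2-TZVP, differ by 1.5 kcal/mol; once the median is added the distance is 0.0 kcal/mol (the sum: 39.9 kcal/mol): within the allowance. This step belongs to the 193 steps counted.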